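`COCc1cc[c:6]([O:8]/[C:3](C(F)(F)F)=[N:7]/C)cc1>>COCc1cc[c:6]([N:7](C)[C:3](C(F)(F)F)=[O:8])cc1`

`C/[N:7]=[C:3](\C(F)(F)F)[O:8][c:6]1ccc([N+](=O)[O-])cc1>>C[N:7]([C:3](C(F)(F)F)=[O:8])[c:6]1ccc([N+](=O)[O-])cc1`

The two reactions drawn here belong to one class: read from left to right, each is a Chapman rearrangement.

The reacting core is the same in the methoxymethyl member and the nitro member. C3 carries a trifluoromethyl group, a double bond to N7 and a single bond to O8; N7 carries a methyl group; and O8 links C3 to C6, a carbon of a benzene ring. Each reactant is an aryl imidate, with the ring attached through oxygen. In the same step of both reactions, C6-N7 forms and C6-O8 breaks, and the ring changes its point of attachment from O8 to N7. C3 stays bonded to both heteroatoms: O8-C3 rises to a double bond, and C3-N7 drops to a single bond.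

The one group that differs stands on the ring carbon para to C6. In the methoxymethyl member, that carbon bears a methylene carbon linked to an ether oxygen, which in turn bears a methyl group. In the nitro member, it bears a nitro group, attached through its nitrogen. This position is neither an atom that gains or loses a bond nor a neighbour of one: three ring bonds separate it from C6.

Each product is a tertiary trifluoroacetamide. N7 bears the methyl group, C3 and the aryl ring, and O8 is the carbonyl oxygen on C3. The para group stands unchanged in each product.

The geometries come from B3LYP-D3(BJ)/def2-SVP for both kinds of energy, the harmonic frequencies from the same level; no lower barrier is named where the two lie within 1.0 kcal/mol; the level B3LYP-D3(BJ)/def2-SVP and the gas phase hold for every barrier here; the zero of both barriers is the reactant at its lowest located minimum; zero-point-corrected means that the zero-point energy of the harmonic vibrations is added to the electronic energy.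

In electronic energy, the methoxymethyl member has a barrier of 43.8 kcal/mol and the nitro member one of 40.5 kcal/mol, a gap of 3.3 kcal/mol with the nitro member as the lower.

The methoxymethyl member comes to a barrier of 42.0 kcal/mol in the zero-point-corrected energy, the nitro member to one of 39.0 kcal/mol: the two lie 3.0 kcal/mol apart, and the nitro member has the lower barrier.

Going from electronic energy to the zero-point-corrected energy, the barrier of the methoxymethyl member moves by -1.8 kcal/mol, that of the nitro member by -1.5 kcal/mol; with its sign, as the nitro member's barrier less the methoxymethyl member's, the gap reads -3.3 kcal/mol and then -3.0 kcal/mol: a move of 0.3 kcal/mol.

For the 178 pairs counted in this class, which 132 reactions make up, a single barrier moves by a median of 1.6 kcal/mol, the gap of a pair by a median of 0.2 kcal/mol, signs left aside; eight of ten gaps keep within 0.3 kcal/mol; among the 99 pairs with a called gap in electronic energy the order is the same in the zero-point-corrected energy for 86, the other way round for none and too close to call for 13; the count holds this pair too.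

As for a further pair of this class, the gap in the zero-point-corrected energy is usually found within 0.3 kcal/mol of the gap in electronic energy; a single barrier is another matter: its median move, 1.6 kcal/mol, is at least twice the gap's, 0.2 kcal/mol; none of these numbers says how accurate the harmonic treatment is.

With 0.3 kcal/mol, the move of this pair's gap lies within the 0.3 kcal/mol that eight of ten keep; the pair's order holds: the nitro member has the lower barrier in electronic energy and in the zero-point-corrected energy.

How often such an estimate holds was counted on some computed cases of the class; for further cases it may hold less often.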